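Start with the drawn structures: `c1c(ccc(c1)OC(F)(F)F)CNCc1cc(NC(=O)NC[C:2]#[CH:3])ccc1.[N+:1](=[N:7]c1ccc(cc1)OC)=[N-:8]>>[c:2]1(CNC(Nc2cc(CNCc3ccc(cc3)OC(F)(F)F)ccc2)=O)[n:8][n:1][n:7](-c2ccc(OC)cc2)[cH:3]1`. Look at the left side with me. The substrate ends in a carbon-carbon triple bond between C2 and C3. C3 is the terminal carbon and carries a hydrogen, and C2 carries the methylene group that links it to the urea nitrogen. In the anisyl azide, N7 sits on the ring with the methoxy group, N1 is the central nitrogen and N8 is the terminal one. Now the right side: what is new? C3-N7 forms, C2-N8 forms, and a triazole ring closes. The drawing shows a cycloaddition of an azide to a terminal alkyne that gives the 1,4-triazole.

What can you say from that alone? The forecaster had the drawings, the bonds that change, the method and what was asked, and no number. The forecaster reasoned that the alkyne was unactivated, with only a methylene group attached. It expected the para-methoxy group to do little for a nearly neutral alkyne partner. The forecaster reasoned that the barrier would mainly be the cost of bending the linear azide and the alkyne. That cost was expected to stay close to the one for simple azide and alkyne pairs. The forecaster assumed that part of the contact between the two partners would survive at the transition state.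

And the geometry? The forecaster expected only a slight difference between the forming bonds. It reasoned that the terminal carbon C3 could come closer to its nitrogen, even with the aryl group on N7. It expected the alkyl substituent on C2 to keep C2-N8 the longer of the two.

Now to the calculation. The geometries and energies stem from OrbMol v2, a neural network potential. The potential imitates ωB97M-V/def2-TZVPD. Energies and geometries both include a correction from a small network taught on related steps at the potential's target DFT level. The measure is gas-phase electronic energy, from the two partners' complex.

What is the barrier, then? The calculation finds an activation barrier of 27.9 kcal/mol. The blind forecast of 21.0 kcal/mol for the barrier proved 6.9 kcal/mol too low. The barrier starts from one arrangement and conformer of the partners, and a lower one is not ruled out.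

What about the energy of the whole step? Here you have a reaction energy that comes to -66.7 kcal/mol between the path's two minima.

How far have the bonds changed at the transition state? Wiberg bond orders and charges are from GFN2-xTB. The forming bonds show a C3-N7 bond order of 0.24 at the saddle and a C2-N8 bond order of 0.25. Inside the alkyne and the azide, the optimised structure has a C3-C2 bond order of 2.60, an N7-N1 bond order of 1.47 and an N1-N8 bond order of 2.05.

Now the distances, and first the finished ring, for reference. The triazole shows a C3-N7 length of 1.35 Å at the product end and C2-N8 at 1.36 Å in the path's last minimum.

How close are these atoms at the transition state? The computed structure has C3-N7 of length 2.15 Å in the transition state. The guess of 2.12 Å for C3-N7 turned out 0.03 Å too short. And the bond on the substituted carbon? Here you find C2-N8 measuring 2.17 Å at the saddle. The guess of 2.20 Å for C2-N8 proved 0.03 Å too long.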